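Start with the two ring carbons in `C[C:3]1(C)[N:2]=[N:7][C:4](CCC#N)(CCC#N)[S:9]1`: C3 carries two methyl groups, and C4 carries two identical chains, each made of two methylene units and ending in a cyano group. Neither carbon has a hydrogen on it. Each of them is bonded to one nitrogen and to the sulfur S9, and the nitrogens N2 and N7 are joined to each other by a double bond. The ring has five atoms, and the reactant has no formal charge anywhere.

The whole step as drawn is `C[C:3]1(C)[N:2]=[N:7][C:4](CCC#N)(CCC#N)[S:9]1>>C[C:3](C)=[S+:9][C-:4](CCC#N)CCC#N.[N:2]#[N:7]`.

The step drawn here, read from left to right, is a loss of dinitrogen from a 2,5-dihydro-1,3,4-thiadiazole to a reactive thiocarbonyl ylide, which goes on to a thiirane in the Barton-Kellogg olefination.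

The product side has two molecules. One is `[N:2]#[N:7]`, dinitrogen, made of N2 and N7 alone. The other is `C[C:3](C)=[S+:9][C-:4](CCC#N)CCC#N`, an open chain in which S9 is the one link between C3 and C4.

Two bonds break: C3-N2 and N7-C4. They are the two bonds that tie the nitrogens to the carbons, and with both gone the ring is open. No pair of atoms is bonded on the product side that was unbonded on the reactant side. N2-N7 rises to a triple bond. C3-S9 rises to a double bond. C3 has three neighbours in the product: its two methyl carbons and S9. C4 also has three: S9 and one methylene carbon from each chain. S9 carries a formal positive charge and C4 a formal negative charge, and these two cancel, leaving the open-chain molecule neutral overall.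

Each reaction energy is taken between the separate, relaxed molecules of the two sides; the two levels differ in how the energy is computed, not in the structures: the geometries are those of B3LYP-D3(BJ)/def2-SVP; the comparison is of electronic energies in the gas phase.

The reaction energy of this step is 13.4 kcal/mol at B3LYP/def2-SVP, 16.1 kcal/mol at B3LYP-D3(BJ)/def2-SVP: the reaction energy shifts by +2.7 kcal/mol.

In this class, with 31 steps counted, the same change of level shifts the reaction energy by +5.2 kcal/mol in the median, by +3.3 kcal/mol to +6.1 kcal/mol in eight of ten; this step is among those counted and lies under that span.

Given a further step of the class, add 5.2 kcal/mol to the value at B3LYP/def2-SVP, and the result estimates that step's reaction energy at B3LYP-D3(BJ)/def2-SVP, give or take 1.9 kcal/mol, as far as that span reaches from the median; the margin tells how well the one level can stand in for the other in this class, not how accurate either is.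

On this step: 13.4 kcal/mol plus 5.2 kcal/mol gives 18.6 kcal/mol; the calculation at B3LYP-D3(BJ)/def2-SVP has 16.1 kcal/mol, 2.5 kcal/mol away, outside the margin.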